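`C/[CH:3]=[CH:9]/[CH2:7][B-:1](F)(F)[N+:2](C(F)F)=[CH2:6]>>C[C@@H:3]([CH2:6][N:2](C(F)F)[B:1](F)F)[CH:9]=[CH2:7]`

`CC(C)[N+:2](=[CH2:6])[B-:1](F)(F)[CH2:7]/[CH:9]=[CH:3]/C>>CC(C)[N:2]([CH2:6][C@H:3](C)[CH:9]=[CH2:7])[B:1](F)F`

The two reactions drawn here belong to one class: read from left to right, each is a transfer of the allyl group from boron to the imine carbon within the adduct of an allylborane with an imine, over a ring of six, giving an aminoborane.

The two reactants differ in a single group: N2 carries a difluoromethyl group in the difluoromethyl member and an isopropyl group in the isopropyl member. The rest of the two drawings is the same. In each reactant N2 bears a formal positive charge, is doubly bonded to the methylene carbon C6 and is singly bonded to B1, which bears a formal negative charge. B1 also holds two fluorine atoms and the methylene carbon C7 of a butenyl chain: C7 is joined to C9, C9 is doubly bonded to C3, and C3 bears a methyl group, trans to C7 across the double bond. In both reactions C3-C6 forms and C7-B1 breaks in the same step; C3-C9 drops to a single bond, C9-C7 rises to a double bond and N2-C6 drops to a single bond. The changed group stands on N2, an atom that neither gains nor loses a bond partner. N2 lies next to C6, which gains a bond, and next to B1, which loses one. Each product is a neutral aminoborane: N2 holds B1, the varied group and C6, and B1 keeps its two fluorine atoms. C6 is bonded to C3, a stereocentre with a methyl group, a hydrogen and the vinyl group made of C9 and C7.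

A gap is called only where it is larger than 1.0 kcal/mol; either member's barrier starts from the reactant at its lowest located minimum; no structure is optimised anew for either level: the geometries are those of B3LYP-D3(BJ)/def2-SVP; the kind of energy and the medium stay the same throughout: electronic energy, in the gas phase. The members are compared by their boat transition states, and the chair ones are left out. At B3LYP/def2-SVP the calculation gives 7.1 kcal/mol for the difluoromethyl member and 16.8 kcal/mol for the isopropyl member: the two lie 9.7 kcal/mol apart, and the difluoromethyl member has the lower barrier. For the difluoromethyl member the barrier at B3LYP-D3(BJ)/def2-SVP is 4.6 kcal/mol, for the isopropyl member it is 14.1 kcal/mol; the gap is 9.5 kcal/mol, and the lower barrier is the difluoromethyl member's. The change from B3LYP/def2-SVP to B3LYP-D3(BJ)/def2-SVP moves the difluoromethyl member's barrier by -2.5 kcal/mol and the isopropyl member's by -2.7 kcal/mol; with its sign, as the isopropyl member's barrier less the difluoromethyl member's, the gap reads +9.7 kcal/mol and then +9.5 kcal/mol: a move of 0.2 kcal/mol. Over 101 counted pairs, made of 97 reactions of this class, the sizes of the moves have these medians: 1.5 kcal/mol for a barrier, 0.3 kcal/mol for a gap; for eight of ten gaps the move is 1.1 kcal/mol or less; the order that is called at B3LYP/def2-SVP, in 73 pairs, stands at B3LYP-D3(BJ)/def2-SVP in 64, is turned round in none and is too close to call in 9; this pair is one of those counted. With a further pair of the class in view, the gap at B3LYP-D3(BJ)/def2-SVP is estimated as the gap at B3LYP/def2-SVP, plus or minus 1.1 kcal/mol in eight cases of ten; a barrier by itself moves by 1.5 kcal/mol in the median, at least twice as far as a gap (0.3 kcal/mol); what is counted is what the change of level does to a pair's gap, not the error of either level. The gap of this pair moves by 0.2 kcal/mol, which lies within the 1.1 kcal/mol that covers eight cases of ten; the difluoromethyl member has the lower barrier at B3LYP/def2-SVP and at B3LYP-D3(BJ)/def2-SVP alike: the order holds.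

How often such an estimate holds was counted on some computed cases of the class; for further cases it may hold less often.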